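Start with what stands around the reacting atoms in `C[O:8][C:9][CH2:5]C1OCCO1>>C[O:8]/[CH:9]=[CH:5]/C1OCCO1`. C9 carries the methoxy group through O8, and next to it C5 carries H5, a second hydrogen and a dioxolane ring. As drawn, from left to right, this step is a 1,2-shift of hydrogen in a singlet carbene. What is the molecule on the left, then? It is a carbene with no hydrogen on C9, whose two partners are O8 and C5. The ring has five atoms, two of them oxygen, and it is joined to the chain through the carbon between those two oxygens. And on the right? You have an enol ether, with an alkene carbon C9 bearing O8 and the former H5, and an alkene carbon C5 bearing the ring and one hydrogen. Which bonds change? H5 leaves C5 and passes to C9: H5-C5 breaks, and H5-C9 forms. C5-C9 rises to a double bond. All energies are electronic energies in the gas phase; one set of geometries, optimised at B3LYP-D3(BJ)/def2-SVP, serves both levels; reaction energies are differences between the reactant and the product, each at its lowest located minimum. This step's reaction energy reads -49.8 kcal/mol at B3LYP-D3(BJ)/def2-SVP and -47.6 kcal/mol at ωB97M-V/def2-TZVP; the shift is +2.2 kcal/mol. Over 117 counted steps of this class, the shift has its median at +3.7 kcal/mol; +2.6 kcal/mol to +5.4 kcal/mol holds eight of ten; among those counted, this step lies under that span. As to a further step of the class, the estimate of the reaction energy at ωB97M-V/def2-TZVP is the value at B3LYP-D3(BJ)/def2-SVP plus 3.7 kcal/mol, allowing 1.7 kcal/mol (how far the span above reaches from its median); it is the shift's spread that the margin measures: how near either level comes to the true value is another matter. Applied to this step, the rule turns -49.8 kcal/mol into -46.1 kcal/mol (plus 3.7 kcal/mol); at ωB97M-V/def2-TZVP the calculation gives -47.6 kcal/mol; the difference, 1.5 kcal/mol, is inside the margin; a step beyond the span's end nearer the median can still lie inside the margin, which is the span's longer side.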